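In `C[CH:3]=[N+:7]=[N-:9].C/[CH:4]=[CH:5]\C=O>>C[C@@H:3]1[N:7]=[N:9][C@H:4](C)[C@@H:5]1C=O`, C3 of the diazo compound carries a methyl group and a hydrogen. Its neighbour N7 carries the formal positive charge, and the formal negative charge stands on the terminal N9. The partner is an aldehyde with a carbon-carbon double bond between C4 and C5. C4 carries a methyl group and a hydrogen, C5 carries a hydrogen and the aldehyde group, and these two groups are drawn cis across the double bond. Two bonds form: C3-C5 forms between the diazo carbon and the alkene carbon that carries the aldehyde group, and N9-C4 forms between the terminal nitrogen and the alkene carbon that carries the methyl group. C5-C4 drops to a single bond, and C3-N7 drops to a single bond. The product is a neutral ring of five atoms, in which N7 and N9 stand doubly bonded between C3 and C4, and C5 closes the ring with its aldehyde group on it.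

A card (a summary in numbers, counted over reactions of one class) of this reaction's class rests on 39 reactions that we have computed ourselves; each is, as drawn, a 1,3-dipolar cycloaddition of a diazo compound to an alkene; without exception they pair a diazo compound with an (E)-1,2-disubstituted alkene, a (Z)-1,2-disubstituted or trisubstituted alkene, a cyclopropene, or a doubly activated cyclic alkene; in all they have 9 to 12 non-hydrogen atoms. All energies here are electronic, at ωB97M-V/def2-TZVP//B3LYP-D3(BJ)/def2-SVP in the gas phase, and a barrier is measured from the separated molecules. The card's barriers: median 10.6 kcal/mol; eight in ten from 6.7 kcal/mol to 15.2 kcal/mol. The card checks itself: one member is left out and estimated by the median of the rest, and so each in turn; the mean miss is 2.9 kcal/mol, and for 38% of the members the estimate comes within two kcal/mol. Left out in its turn, this reaction is given 10.9 kcal/mol. 10.4 kcal/mol is the barrier from this reaction's own calculation. This reaction's barrier falls inside the span of eight of ten of the card's barriers. By 0.5 kcal/mol the estimate is too high: a miss smaller than the card's mean error, 2.9 kcal/mol. At the saddle point, eight of ten of the card's reactions show C3-C5 at 2.13 Å to 2.32 Å; estimate 2.21 Å, calculation 2.31 Å; eight of ten of the card's reactions show N9-C4 at 2.16 Å to 2.43 Å; estimate 2.30 Å, calculation 2.12 Å.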